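`C[C:4]1(C)[N:3]=[N:6][C:5]2(CCCC2)[S:1]1`

Two methyl groups sit on C4, and C5 is shared by a cyclopentane ring and the five-membered ring of the reactant, where S1, N3 and N6 are the other members. The step as drawn is `C[C:4]1(C)[N:3]=[N:6][C:5]2(CCCC2)[S:1]1>>C[C:4](C)=[S+:1][C-:5]1CCCC1.[N:3]#[N:6]`. The step drawn here, read from left to right, is a loss of dinitrogen from a 2,5-dihydro-1,3,4-thiadiazole to a reactive thiocarbonyl ylide, which goes on to a thiirane in the Barton-Kellogg olefination. In the reactant, `C[C:4]1(C)[N:3]=[N:6][C:5]2(CCCC2)[S:1]1`, S1 is bonded to both C4 and C5, and on the other side of the ring the two nitrogen atoms link the same two carbons through a double bond, N3-N6. Neither C4 nor C5 bears a hydrogen atom; the neighbours of C5 beyond the five-membered ring are two methylene groups of the cyclopentane ring. Two bonds break, C4-N3 and N6-C5, and the five-membered ring is gone on the product side. No new pair of atoms is bonded there. N3 and N6 leave as `[N:3]#[N:6]`, a molecule of dinitrogen with a triple bond between them. The other product, `C[C:4](C)=[S+:1][C-:5]1CCCC1`, is the ylide, in which S1 links C4 and C5 as a chain of three atoms. There C4-S1 rises to a double bond, S1 carries a formal positive charge, and C5 carries a formal negative charge. One set of geometries, optimised at B3LYP-D3(BJ)/def2-SVP, serves both levels; the comparison is of electronic energies in the gas phase; reaction energies are differences between the separate, relaxed molecules of the two sides. This step's reaction energy reads 12.4 kcal/mol at M06-2X/def2-TZVP and 16.0 kcal/mol at ωB97M-V/def2-TZVP, a shift of +3.6 kcal/mol. For this class (31 counted steps), the same change of level shifts the reaction energy by +3.5 kcal/mol in the median, by +2.2 kcal/mol to +4.1 kcal/mol in eight of ten; this step, one of those counted, lies inside that span. Given a further step of the class, its reaction energy at M06-2X/def2-TZVP plus 3.5 kcal/mol stands for the one at ωB97M-V/def2-TZVP, give or take 1.3 kcal/mol, that span's farthest reach from its median; the margin tells how well the one level can stand in for the other in this class, not how accurate either is. Applied to this step, the rule turns 12.4 kcal/mol into 15.9 kcal/mol (plus 3.5 kcal/mol); at ωB97M-V/def2-TZVP the calculation gives 16.0 kcal/mol, 0.1 kcal/mol away, inside the margin.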